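As drawn, the azide `COC[N:2]=[N+:1]=[N-:4]` carries a methoxymethyl group on N2, while its other end, N4, bears no substituent. The alkyne `[CH:5]#[C:9]B(OC)OC` has a dimethoxyboryl group on C9 and only a hydrogen on C5. In the product `COC[n:2]1[n:1][n:4][cH:5][c:9]1B(OC)OC` a five-membered ring has closed. The N2-C9 bond forms and the N4-C5 bond forms, so the boron-bearing carbon ends up next to the substituted nitrogen.

From the structures alone, the forecaster reasoned that the boryl group would act as a mild acceptor whose pull should be tempered by its two methoxy groups. It reasoned that this would trim the barrier relative to a plain alkyne. The methoxymethyl group was thought to behave as an ordinary alkyl-type substituent that should leave the barrier unchanged apart from its contact with the boryl group. The forecaster argued that bending the linear azide and alkyne would cost energy, and that this orientation should be slightly disfavoured. For the reaction energy, the forecaster reasoned that trading two pi bonds for two sigma bonds within a stabilised ring would release much energy.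

A convention is needed at this point: energies are given in electronic energy at ωB97M-V/def2-TZVP//B3LYP-D3(BJ)/def2-SVP in the gas phase, unless something else is named, and a barrier is counted from the complex of the two partners. For this saddle point the calculation gives a 23.0 kcal/mol barrier in electronic energy above the complex of the two partners at ωB97M-V/def2-TZVP//B3LYP-D3(BJ)/def2-SVP in the gas phase. On the height of the climb, the blind forecast of 22.0 kcal/mol for the barrier in electronic energy above the complex of the two partners at ωB97M-V/def2-TZVP//B3LYP-D3(BJ)/def2-SVP in the gas phase lies 1.0 kcal/mol under the calculated value and counts as a hit. The two ends of the path are separated by a reaction energy in electronic energy between the minima at the two ends of the path at ωB97M-V/def2-TZVP//B3LYP-D3(BJ)/def2-SVP in the gas phase that comes to -61.6 kcal/mol. The blind forecast of -62.0 kcal/mol for the reaction energy in electronic energy between the minima at the two ends of the path at ωB97M-V/def2-TZVP//B3LYP-D3(BJ)/def2-SVP in the gas phase lies 0.4 kcal/mol under the calculated value and counts as a hit.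

The same saddle point carries other numbers once the level is varied: keeping the structures of the saddle point and of the minima on both sides as B3LYP-D3(BJ)/def2-SVP gave them, the barrier in electronic energy above the complex of the two partners in the gas phase is 18.0 kcal/mol at B3LYP-D3(BJ)/def2-SVP, 20.1 kcal/mol at B3LYP-D3(BJ)/def2-TZVP, 25.4 kcal/mol at M06-2X/def2-TZVP, 22.7 kcal/mol at ωB97X-D/6-311+G(d,p) and 23.0 kcal/mol at ωB97M-V/def2-TZVP. Each can be referred to the geometry's own level. With the basis alone exchanged, set against B3LYP-D3(BJ)/def2-SVP, B3LYP-D3(BJ)/def2-TZVP//B3LYP-D3(BJ)/def2-SVP raises the barrier, counted from the complex of the two partners, by 2.1 kcal/mol, both in electronic energy in the gas phase. For a second functional, set against B3LYP-D3(BJ)/def2-SVP, M06-2X/def2-TZVP//B3LYP-D3(BJ)/def2-SVP raises the barrier, counted from the complex of the two partners, by 7.5 kcal/mol, both in electronic energy in the gas phase. Finally, set against B3LYP-D3(BJ)/def2-SVP, ωB97X-D/6-311+G(d,p)//B3LYP-D3(BJ)/def2-SVP raises the barrier, counted from the complex of the two partners, by 4.7 kcal/mol, both in electronic energy in the gas phase.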